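The bonds to make and break can be read off `Fc1c(F)c(F)c(/[CH:5]=[CH:1]/[CH2:2][B:9](F)F)c(F)c1F>>Fc1c(F)c(F)c([C@H:5]([B:9](F)F)[CH:1]=[CH2:2])c(F)c1F`: B9-C5 forms and B9-C2 breaks. C2 and C5 are the two ends of the allyl unit, joined through C1. Boron leaves the methylene end C2 and settles on C5, the carbon that bears the pentafluorophenyl ring. C1-C5 drops to a single bond and C2-C1 rises to a double bond. Boron keeps its two fluorine atoms, and the ring stays as drawn on both sides. As drawn, from left to right, this step is a 1,3-borotropic shift of an allylboron compound.

How high is the saddle point that joins these two structures, and does that question have one answer or several? Unless something else is named, an energy here is an electronic energy at ωB97M-V/def2-TZVP on geometries from B3LYP-D3(BJ)/def2-SVP in the gas phase, and a barrier is counted from the reactant at its lowest located minimum. With that convention in place, the step has a barrier in electronic energy above the reactant at its lowest located minimum at ωB97M-V/def2-TZVP//B3LYP-D3(BJ)/def2-SVP in the gas phase that comes to 33.1 kcal/mol.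

What happens to this number once the vibrations of the molecule enter? Zero-point energy is the energy of vibration that every molecule keeps in its lowest vibrational state. With this term included, the step has a barrier in electronic energy with zero-point energy above the reactant at its lowest located minimum at ωB97M-V/def2-TZVP//B3LYP-D3(BJ)/def2-SVP in the gas phase that comes to 32.5 kcal/mol. Going from electronic energy to electronic energy with zero-point energy at B3LYP-D3(BJ)/def2-SVP in the gas phase moves the barrier, counted from the reactant at its lowest located minimum, by 0.6 kcal/mol, which counts as about the same.

Where does enthalpy place the saddle point? The calculation arrives at a barrier in enthalpy above the reactant at its lowest located minimum at ωB97M-V/def2-TZVP//B3LYP-D3(BJ)/def2-SVP in the gas phase that comes to 31.8 kcal/mol. Going from electronic energy to enthalpy at B3LYP-D3(BJ)/def2-SVP in the gas phase lowers the barrier, counted from the reactant at its lowest located minimum, by 1.3 kcal/mol.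

And free energy? The same saddle point now stands at a barrier in free energy (harmonic, 1 atm) above the reactant at its lowest located minimum at ωB97M-V/def2-TZVP//B3LYP-D3(BJ)/def2-SVP in the gas phase that comes to 34.6 kcal/mol. Going from electronic energy to free energy (harmonic, 1 atm) at B3LYP-D3(BJ)/def2-SVP in the gas phase raises the barrier, counted from the reactant at its lowest located minimum, by 1.5 kcal/mol.

Does the treatment of the low modes change that figure? The step here shows a barrier in free energy (low modes after Grimme, 1 atm) above the reactant at its lowest located minimum at ωB97M-V/def2-TZVP//B3LYP-D3(BJ)/def2-SVP in the gas phase that comes to 33.7 kcal/mol. Going from electronic energy to free energy (low modes after Grimme, 1 atm) at B3LYP-D3(BJ)/def2-SVP in the gas phase moves the barrier, counted from the reactant at its lowest located minimum, by 0.6 kcal/mol, which counts as about the same.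

What remains is the standard state. The harmonic treatment yields a barrier in free energy (harmonic, 1 M) above the reactant at its lowest located minimum at ωB97M-V/def2-TZVP//B3LYP-D3(BJ)/def2-SVP in the gas phase that comes to 34.6 kcal/mol. The treatment after Grimme yields a barrier in free energy (low modes after Grimme, 1 M) above the reactant at its lowest located minimum at ωB97M-V/def2-TZVP//B3LYP-D3(BJ)/def2-SVP in the gas phase that comes to 33.7 kcal/mol.

Where does the step lead, once boron sits on C5?

The path has a reaction energy in electronic energy between the minima at the two ends of the path at ωB97M-V/def2-TZVP//B3LYP-D3(BJ)/def2-SVP in the gas phase that comes to 3.0 kcal/mol. Its two ends show a reaction energy in electronic energy between the minima at the two ends of the path at B3LYP-D3(BJ)/def2-SVP in the gas phase that comes to 4.7 kcal/mol.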